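A: The forecaster saw the structures, the bonds that change, the level and the medium. It saw no number of the calculation. The step as drawn is `C[C:9]([O:3][C@H:6](c1cccc(F)c1)[CH:4]=[CH2:8])=[CH2:2]>>C[C:9](=[O:3])[CH2:2][CH2:8]/[CH:4]=[CH:6]\c1cccc(F)c1`.

B: What class of step is that?

A: The step drawn here, read from left to right, is a Claisen-type [3,3]-sigmatropic rearrangement of an allyl vinyl or allyl aryl ether, sulfide or amine.

B: Walk me through the drawing, atom by atom.

A: C2-C8 forms and O3-C6 breaks. C9-O3 rises to a double bond, and so does C6-C4. C2-C9 and C4-C8 each drop to a single bond. C6 carries the aryl ring with its fluorine, and C9 carries a methyl group.

B: What did the forecaster make of the aryl ring on C6?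

A: The forecaster reasoned that partial positive character would build on C6 as that carbon lost its oxygen. It thought the aryl ring would stabilise that character and loosen O3-C6. It judged that the fluorine would damp this effect slightly.

B: And what would set the height of the barrier?

A: The forecaster argued that the cis arrangement on the new double bond would cost energy and push the barrier up. It concluded that this cost would enter its figure for the barrier.

B: What look did it give the transition state?

A: It expected O3-C6 to be well stretched while C2-C8 would still be long. It also expected a central transition state, with the breaking of O3-C6 leading the making of C2-C8.

B: Then let us turn to the calculation. What are its terms?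

A: What follows is free energy (harmonic, 1 atm) at ωB97M-V/def2-TZVP on geometries from B3LYP-D3(BJ)/def2-SVP in the gas phase, with each barrier counted from the reactant at its lowest located minimum, wherever nothing else is named.

B: How high is the climb?

A: The calculation gives a barrier of 32.9 kcal/mol at ωB97M-V/def2-TZVP//B3LYP-D3(BJ)/def2-SVP in the gas phase, in free energy (harmonic, 1 atm), above the reactant at its lowest located minimum. The blind forecast of 29.0 kcal/mol for the barrier in free energy (harmonic, 1 atm) above the reactant at its lowest located minimum at ωB97M-V/def2-TZVP//B3LYP-D3(BJ)/def2-SVP in the gas phase came out 3.9 kcal/mol too low.

B: And the step as a whole?

A: The overall balance comes to a -19.6 kcal/mol reaction energy at ωB97M-V/def2-TZVP//B3LYP-D3(BJ)/def2-SVP in the gas phase, in free energy (harmonic, 1 atm), between the reactant and the product, each at its lowest located minimum.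

B: Now the breaking bond, O3-C6.

A: The path opens with O3-C6 measuring 1.44 Å at the reactant end of the path, and the optimised saddle point has O3-C6 measuring 1.93 Å at the transition state. The forecast of 2.00 Å for O3-C6 came out 0.07 Å too long, which counts as a hit.

B: And the forming bond?

A: The same structure has C2-C8 measuring 2.44 Å. The forecast of 2.30 Å for C2-C8 came out 0.14 Å too short, which counts as a hit. The path closes with C2-C8 measuring 1.55 Å at the product end of the path.

B: One stage or two, and what does the motion at the saddle point look like?

A: The path runs in one stage, and the saddle point carries a single imaginary frequency of 380i cm-1. C2-C8 makes up 48% of the stretching of the two forming and breaking bonds in the imaginary mode, and O3-C6 makes up 52% of the stretching of the two forming and breaking bonds in the imaginary mode. Bond orders are Wiberg bond orders in the IAO basis and charges are IAO charges, at B3LYP-D3(BJ)/def2-SVP.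

B: What do the six ring bonds look like on that scale?

A: The saddle point has a bond order of 0.26 for C2-C8 at the transition state and a bond order of 0.42 for O3-C6. The ring also holds a bond order of 1.34 for C9-O3 and a bond order of 1.31 for C6-C4. Beside them stand a bond order of 1.52 for C2-C9 and a bond order of 1.61 for C4-C8.

B: How far has each of the two main bonds come?

A: C2-C8 stands at 27% of its change in bond order, and O3-C6 stands at 54% of its change in bond order. The two forming and breaking bonds have made 41% of their change in bond order on average, with a synchronicity of 0.66 at the transition state. O3-C6 is further along than C2-C8 at the transition state. The blind forecast that the transition state would be central holds: this is a central transition state.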